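The bonds to be made and broken stand in the drawn reaction, `COc1cccc[c:6]1[C:9](=[O:7])[N-:2][Cl:5]>>COc1cccc[c:6]1[N:2]=[C:9]=[O:7].[Cl-:5]`: C6-N2 forms, C6-C9 breaks and N2-Cl5 breaks. As drawn, from left to right, this step is a Hofmann rearrangement of an N-haloamide anion to an isocyanate and a halide ion. C6 is the ring carbon next to the one bearing the methoxy group. On the left it carries the carbonyl carbon C9, whose neighbour N2 bears the formal negative charge and the chlorine Cl5; on the right it carries N2 itself. C9-N2 rises to a double bond, and the chlorine departs as a chloride ion, which takes the negative charge with it. The ring and the methoxy group pass through the step as drawn.

A review can quote the height of one saddle point in several ways, each correct for its own kind of energy. How high does this saddle point stand above the reactant? What does that height become as vibrational and thermal terms enter the count, and as the standard state changes? And where does the path end?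

As a convention, unless something else is named, an energy here is an electronic energy at ωB97M-V/def2-TZVP on geometries from B3LYP-D3(BJ)/ma-def2-SVP (with p functions on hydrogen) in a conductor-like polarizable continuum model of water, and a barrier is counted from the reactant at its lowest located minimum; the geometries were optimised in that medium too. The bare electronic energy, the starting point of the comparison, gives this step a 20.3 kcal/mol barrier in electronic energy above the reactant at its lowest located minimum at ωB97M-V/def2-TZVP//B3LYP-D3(BJ)/ma-def2-SVP (with p functions on hydrogen) in a conductor-like polarizable continuum model of water.

Zero-point energy is the vibrational energy that a molecule keeps even in its lowest vibrational state. With this term counted, the step has an 18.9 kcal/mol barrier in electronic energy with zero-point energy above the reactant at its lowest located minimum at ωB97M-V/def2-TZVP//B3LYP-D3(BJ)/ma-def2-SVP (with p functions on hydrogen) in a conductor-like polarizable continuum model of water. For the correction on its own, going from electronic energy to electronic energy with zero-point energy at B3LYP-D3(BJ)/ma-def2-SVP (with p functions on hydrogen) in a conductor-like polarizable continuum model of water lowers the barrier, counted from the reactant at its lowest located minimum, by 1.4 kcal/mol.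

Enthalpy is the next kind of energy, and the step carries a 19.0 kcal/mol barrier in enthalpy above the reactant at its lowest located minimum at ωB97M-V/def2-TZVP//B3LYP-D3(BJ)/ma-def2-SVP (with p functions on hydrogen) in a conductor-like polarizable continuum model of water. As a correction, going from electronic energy to enthalpy at B3LYP-D3(BJ)/ma-def2-SVP (with p functions on hydrogen) in a conductor-like polarizable continuum model of water lowers the barrier, counted from the reactant at its lowest located minimum, by 1.3 kcal/mol.

Free energy comes next, and the calculation assigns the step an 18.6 kcal/mol barrier in free energy (harmonic, 1 atm) above the reactant at its lowest located minimum at ωB97M-V/def2-TZVP//B3LYP-D3(BJ)/ma-def2-SVP (with p functions on hydrogen) in a conductor-like polarizable continuum model of water. As a shift, going from electronic energy to free energy (harmonic, 1 atm) at B3LYP-D3(BJ)/ma-def2-SVP (with p functions on hydrogen) in a conductor-like polarizable continuum model of water lowers the barrier, counted from the reactant at its lowest located minimum, by 1.7 kcal/mol. A separate treatment of the low modes gives an 18.7 kcal/mol barrier in free energy (low modes after Grimme, 1 atm) above the reactant at its lowest located minimum at ωB97M-V/def2-TZVP//B3LYP-D3(BJ)/ma-def2-SVP (with p functions on hydrogen) in a conductor-like polarizable continuum model of water.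

The standard state is the last setting to vary. The harmonic treatment then carries an 18.6 kcal/mol barrier in free energy (harmonic, 1 M) above the reactant at its lowest located minimum at ωB97M-V/def2-TZVP//B3LYP-D3(BJ)/ma-def2-SVP (with p functions on hydrogen) in a conductor-like polarizable continuum model of water. The same change of standard state, applied to the low-mode treatment, gives the step an 18.7 kcal/mol barrier in free energy (low modes after Grimme, 1 M) above the reactant at its lowest located minimum at ωB97M-V/def2-TZVP//B3LYP-D3(BJ)/ma-def2-SVP (with p functions on hydrogen) in a conductor-like polarizable continuum model of water.

The path ends on a reaction energy in electronic energy between the minima at the two ends of the path at ωB97M-V/def2-TZVP//B3LYP-D3(BJ)/ma-def2-SVP (with p functions on hydrogen) in a conductor-like polarizable continuum model of water that comes to -39.2 kcal/mol. The geometry level gives a reaction energy in electronic energy between the minima at the two ends of the path at B3LYP-D3(BJ)/ma-def2-SVP (with p functions on hydrogen) in a conductor-like polarizable continuum model of water that comes to -47.3 kcal/mol.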